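`CC[C:3](CC)=[O+:4][O-:9]`

A: Two ethyl groups sit on C3. C3 is double-bonded to O4, which carries the formal positive charge, and O4 is bonded to O9, which carries the formal negative charge.

B: Show me the step as drawn.

A: It reads `CC[C:3](CC)=[O+:4][O-:9]>>CC[C:3]1(CC)[O:4][O:9]1`.

A: As drawn, from left to right, this step is a closure of a carbonyl oxide to a dioxirane.

B: Which bonds change?

A: C3-O9 forms and C3-O4 drops to a single bond. The product is drawn with a three-membered ring.

B: What was the forecaster's reasoning from the structures?

A: The forecaster reasoned that closing the ring would cost the conjugation of the open form and the bending of the oxygen-oxygen unit toward carbon. The forecaster thought that the new sigma bond and the loss of charge separation should release energy, but that the three-membered ring with its oxygen-oxygen bond would give part of it back.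

B: Then how high is the climb, and counted from where?

A: Barriers are counted from the reactant at its lowest located minimum; unless something else is named they are given in electronic energy, in the gas phase, at ωB97M-V/def2-TZVP//B3LYP-D3(BJ)/def2-SVP. The calculation gives a barrier in electronic energy above the reactant at its lowest located minimum at ωB97M-V/def2-TZVP//B3LYP-D3(BJ)/def2-SVP in the gas phase that comes to 21.7 kcal/mol. The blind forecast of 17.0 kcal/mol for the barrier in electronic energy above the reactant at its lowest located minimum at ωB97M-V/def2-TZVP//B3LYP-D3(BJ)/def2-SVP in the gas phase lies 4.7 kcal/mol under the calculated value.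

B: Take it through the kinds of energy.

A: Next comes a barrier in electronic energy with zero-point energy above the reactant at its lowest located minimum at ωB97M-V/def2-TZVP//B3LYP-D3(BJ)/def2-SVP in the gas phase that comes to 21.0 kcal/mol. Enthalpy appears as a barrier in enthalpy above the reactant at its lowest located minimum at ωB97M-V/def2-TZVP//B3LYP-D3(BJ)/def2-SVP in the gas phase that comes to 20.9 kcal/mol. Free energy enters with a barrier in free energy (harmonic, 1 atm) above the reactant at its lowest located minimum at ωB97M-V/def2-TZVP//B3LYP-D3(BJ)/def2-SVP in the gas phase that comes to 20.9 kcal/mol. The treatment of low modes yields a barrier in free energy (low modes after Grimme, 1 atm) above the reactant at its lowest located minimum at ωB97M-V/def2-TZVP//B3LYP-D3(BJ)/def2-SVP in the gas phase that comes to 21.0 kcal/mol.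

B: What does the standard state stand for?

A: For a dissolved species, the standard state is the reference concentration at which its free energy is quoted. Changing that reference yields a barrier in free energy (harmonic, 1 M) above the reactant at its lowest located minimum at ωB97M-V/def2-TZVP//B3LYP-D3(BJ)/def2-SVP in the gas phase that comes to 20.9 kcal/mol. With the low modes treated as before, the figure is a barrier in free energy (low modes after Grimme, 1 M) above the reactant at its lowest located minimum at ωB97M-V/def2-TZVP//B3LYP-D3(BJ)/def2-SVP in the gas phase that comes to 21.0 kcal/mol.

B: And other levels on the same structures?

A: Keeping the structures of the saddle point and of the minima on both sides as B3LYP-D3(BJ)/def2-SVP gave them, the barrier in electronic energy above the reactant at its lowest located minimum in the gas phase is 24.2 kcal/mol at B3LYP-D3(BJ)/def2-SVP, 22.3 kcal/mol at B3LYP-D3(BJ)/6-31G(d), 24.4 kcal/mol at M06-2X/6-31G(d), 25.5 kcal/mol at ωB97X-D/def2-SVP and 21.7 kcal/mol at ωB97M-V/def2-TZVP. Against the level of the geometry, going from B3LYP-D3(BJ)/def2-SVP to B3LYP-D3(BJ)/6-31G(d)//B3LYP-D3(BJ)/def2-SVP, in electronic energy in the gas phase, lowers the barrier, counted from the reactant at its lowest located minimum, by 1.9 kcal/mol. For the second functional, going from B3LYP-D3(BJ)/def2-SVP to M06-2X/6-31G(d)//B3LYP-D3(BJ)/def2-SVP, in electronic energy in the gas phase, moves the barrier, counted from the reactant at its lowest located minimum, by 0.2 kcal/mol, which counts as about the same. The third comparison is this: going from B3LYP-D3(BJ)/def2-SVP to ωB97X-D/def2-SVP//B3LYP-D3(BJ)/def2-SVP, in electronic energy in the gas phase, raises the barrier, counted from the reactant at its lowest located minimum, by 1.2 kcal/mol.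

B: What about continuum solvent?

A: Going from the gas phase to a conductor-like polarizable continuum model of acetonitrile at B3LYP-D3(BJ)/def2-SVP, in electronic energy, moves the barrier, counted from the reactant at its lowest located minimum, by 0.4 kcal/mol, which counts as about the same. With the other model, going from the gas phase to the SMD (solvation model based on density) continuum model of acetonitrile at B3LYP-D3(BJ)/def2-SVP, in electronic energy, moves the barrier, counted from the reactant at its lowest located minimum, by 0.2 kcal/mol, which counts as about the same. For the second solvent, going from the gas phase to a conductor-like polarizable continuum model of toluene at B3LYP-D3(BJ)/def2-SVP, in electronic energy, moves the barrier, counted from the reactant at its lowest located minimum, by 0.2 kcal/mol, which counts as about the same. Then, going from the gas phase to the SMD (solvation model based on density) continuum model of toluene at B3LYP-D3(BJ)/def2-SVP, in electronic energy, moves the barrier, counted from the reactant at its lowest located minimum, by 0.1 kcal/mol, which counts as about the same.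

B: Where does the step lead?

A: The path shows a -19.4 kcal/mol reaction energy in electronic energy between the minima at the two ends of the path at B3LYP-D3(BJ)/def2-SVP in the gas phase. It also has a -24.1 kcal/mol reaction energy in electronic energy between the minima at the two ends of the path at ωB97M-V/def2-TZVP//B3LYP-D3(BJ)/def2-SVP in the gas phase. The step carries a -23.2 kcal/mol reaction energy in electronic energy between the separate, relaxed molecules of the two sides at ωB97M-V/def2-TZVP//B3LYP-D3(BJ)/def2-SVP in the gas phase. The blind forecast of -14.0 kcal/mol for the reaction energy in electronic energy between the separate, relaxed molecules of the two sides at ωB97M-V/def2-TZVP//B3LYP-D3(BJ)/def2-SVP in the gas phase lies 9.2 kcal/mol over the calculated value.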